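The bonds to settle come straight from `[H]/N=C(/C)[N+:1](N)([O-:5])[CH2:2]C>>[H]/N=C(/C)[N:1](N)[O:5][CH2:2]C`: C2-O5 forms and C2-N1 breaks. What changes in this step is this: a carbon-oxygen bond forms and a carbon-nitrogen bond breaks; the class of this step holds steps that start from one molecule, taken from a public data set and computed anew, that share one pattern of such changes with it. The sorting looks at the changing bonds and at which of them share an atom, at nothing beyond in the molecule; the members hold up to 10 non-hydrogen atoms.

Reading this as a synthetic chemist, I track the ethyl group, which is on nitrogen in the reactant and on oxygen in the product. The reactant is a neutral molecule with formal charges on two neighbouring atoms: N1 is drawn with a plus charge and O5, joined to it by a single bond, with a minus charge. O5 has no other neighbour. N1 carries four substituents. Besides O5, there is an amino group, which puts a second nitrogen directly on N1. Next comes the ethyl group, attached through its methylene carbon C2, which bears two hydrogens and a methyl group. The fourth substituent is an imine carbon, with a methyl group of its own and a double bond to a nitrogen carrying one hydrogen. The two changing bonds share C2, and their other ends, N1 and O5, are bonded to each other in the reactant. New in the product is the link from oxygen to carbon: O5, now neutral, bears the ethyl group through C2, and N1, also neutral, bears three substituents.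

On geometries from B3LYP-D3(BJ)/def2-SVP throughout: electronic energies in the gas phase, with barriers from the minimum at the reactant end of the path. Between B3LYP/def2-SVP and B3LYP-D3(BJ)/def2-SVP this step's barrier moves by +0.8 kcal/mol: from 56.5 kcal/mol to 57.3 kcal/mol. Its class, 145 steps computed alike, has a median of +0.8 kcal/mol for that change, with eight of ten from +0.2 kcal/mol to +1.2 kcal/mol: this step lies inside that span. The barrier at B3LYP-D3(BJ)/def2-SVP of a next step computed alike is estimated by its barrier at B3LYP/def2-SVP with the class's median added, give or take 0.6 kcal/mol: in the class itself that held for eight of ten or more of the steps. Taken as it is, this step's barrier at B3LYP/def2-SVP misses the one at B3LYP-D3(BJ)/def2-SVP by 0.8 kcal/mol; once the median is added the distance is 0.0 kcal/mol (the sum: 57.3 kcal/mol): within the allowance. This step belongs to the 145 steps counted.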